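On the left, `C1CC1[N+:2](=[CH2:7])[O-:1]` has a cyclopropyl ring on its nitrogen N2, one bond away from both reacting ends of the nitrone, O1 and C7. C7 is a bare methylene end, with two hydrogens and no other group. The partner, `CS(=O)(=O)[C:4]#[N:6]`, has a methylsulfonyl group joined through its sulfur directly to C4, the carbon of the cyano group, and N6 is the terminal nitrogen of that group. On the right stands one molecule, `CS(=O)(=O)[C:4]1=[N:6][CH2:7][N:2](C2CC2)[O:1]1`.

As drawn, from left to right, this step is a 1,3-dipolar cycloaddition of a nitrone to a cyano group.

Two bonds are new on the product side: C7-N6 forms between the methylene carbon and the cyano nitrogen, and O1-C4 forms between the nitrone oxygen and the cyano carbon. No bond is gone outright. C7-N2, drawn double in the nitrone, drops to a single bond. N6-C4, drawn triple in the cyano group, drops to a double bond. The new ring has five members: O1, N2, C7, N6 and C4. The formal charges of the nitrone, plus on N2 and minus on O1, are absent from the product, where both atoms are drawn neutral. The methylsulfonyl group now sits on the ring carbon C4, and the cyclopropyl ring on the ring nitrogen N2.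

Both reaction energies are taken between the separate, relaxed molecules of the two sides, the reactant side's energy being taken off the product side's; the level is B3LYP-D3(BJ)/def2-SVP in the gas phase, for geometries and harmonic frequencies too; throughout this class two molecules become one; each species counts as an ideal gas at 1 atm, 298.15 K; what is called the entropy term is minus the temperature times the change of entropy: plus where entropy is lost, minus where it is gained. A correction of +16.2 kcal/mol leads from this step's reaction energy of -34.1 kcal/mol in electronic energy to -17.9 kcal/mol in free energy. +13.4 kcal/mol is the entropy term by itself: two freely moving molecules have become one, which trades translation and rotation for vibration; the rest of the correction, +2.8 kcal/mol, is zero-point energy and thermal enthalpy. Across all classes, over 30,148 computed steps in which two molecules become one (none larger than 28 non-hydrogen atoms), the median correction is +18.1 kcal/mol, four in five from +16.0 kcal/mol to +19.8 kcal/mol; without a class to go by, the rule by the count of molecules gives the estimate: the electronic reaction energy plus 18.1 kcal/mol, with a margin of 2.1 kcal/mol. The margin is too narrow for some kinds of joining, though, whose correction is only about 15 kcal/mol. +16.5 kcal/mol is the median correction of 69 counted steps of this one class; four in five of them lie from +15.8 kcal/mol to +17.2 kcal/mol; this step's own correction lies inside that range. With the class known, add 16.5 kcal/mol to a further step's electronic reaction energy to get the one in free energy, with a margin of 0.7 kcal/mol, that range's farthest reach from its median, which covers at least four in five of the counted steps; neither margin says how accurate a reaction energy is at this level: each measures the spread of the correction. On this step the rule by the count of molecules gives -16.0 kcal/mol against -17.9 kcal/mol computed: 1.9 kcal/mol apart, inside the count's margin of 2.1 kcal/mol. With the class's median instead, -34.1 kcal/mol plus 16.5 kcal/mol makes -17.6 kcal/mol, 0.3 kcal/mol away from the computed -17.9 kcal/mol, inside the class's margin of 0.7 kcal/mol; the nearer estimate is the class's.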